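Which groups sit on the reacting atoms of `Br/[CH:2]=[CH:9]/[O:5][CH2:1][CH:3]=[CH2:4]>>Br[C@@H:2]([CH2:4][CH:3]=[CH2:1])[CH:9]=[O:5]`? C2 carries a bromine and one hydrogen and stands in a double bond to C9. C9 carries one hydrogen and the oxygen O5. O5 links this bromovinyl unit to C1, the methylene end of an allyl group. C1 is joined to C3, and C3 stands in a double bond to the terminal methylene C4. Read along the bonds, C2, C9, O5, C1, C3 and C4 make one open chain of six atoms, with O5-C1 as the middle link.

What has become of that chain in the product? The allyl group has left O5 and now stands on C2, joined through its other end, C4. C2 carries four different groups: the bromine, a hydrogen, C9 and C4. C9 and O5 have become an aldehyde group. C1, once bound to oxygen, is now the terminal methylene, in a double bond to C3.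

Which bonds have to change for this? C2-C4 forms, and it joins the two ends of the chain. O5-C1 breaks. C9-O5 rises to a double bond and C1-C3 rises to a double bond, while C2-C9 drops to a single bond and C3-C4 drops to a single bond. Each of the six chain atoms stands on two of these bonds. The bromine stays on C2 from start to end, and no bond to it is on the list.

What shape does the saddle point take? At the transition state the reacting atoms form a ring of six atoms, in a chair.

How high does this saddle point stand, then?

No structure was relaxed in a solvent: each number there rests on single points at the gas-phase geometries and is set against the gas phase; energies are electronic, at B3LYP-D3(BJ)/def2-SVP, the barrier counted from the minimum at the reactant end of the path; 0.5 kcal/mol or less counts as about the same. The calculation gives this step a barrier of 23.9 kcal/mol in the gas phase. Acetonitrile lowers the barrier by 0.6 kcal/mol in the conductor-like model and lowers it by 0.8 kcal/mol in SMD. Toluene lowers the barrier by 0.3 kcal/mol in the conductor-like model and lowers it by 0.6 kcal/mol in SMD: the first counts as about the same as in the gas phase. In the conductor-like model the barrier comes out about the same in acetonitrile and in toluene: 0.3 kcal/mol apart.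

Charges are IAO charges. The labelled atoms are C2 and C9 of the bromovinyl unit, the oxygen O5, and C1, C3 and C4 of the allyl group; at them C2-C4 forms, O5-C1 breaks, C9-O5 rises to a double bond, C1-C3 rises to a double bond, C2-C9 drops to a single bond and C3-C4 drops to a single bond. At the transition state the labelled atoms bear 0.15 e more charge, signs aside, than at the reactant end of the path. Take 100 steps computed alike whose labelled atoms bear over 0.10 e more charge, signs aside, at the transition state: acetonitrile in the conductor-like model lowers the barrier in 71 of them, leaves it about the same in 20 and raises it in 9; this step is among the 71 with the lower barrier; in SMD acetonitrile lowers this step's barrier.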